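`[N-:2]=[N+:8]=[O:5].C/[CH:4]=[CH:3]/CC#N>>C[C@@H:4]1[O:5][N:8]=[N:2][C@H:3]1CC#N`

`[N-:2]=[N+:8]=[O:5].C/[CH:4]=[CH:3]/C1OCCO1>>C[C@H:4]1[O:5][N:8]=[N:2][C@@H:3]1C1OCCO1`

The two reactions shown share their class: either one, taken from left to right as drawn, is a 1,3-dipolar cycloaddition of nitrous oxide to an alkene.

Shared by both reactions: the left-hand side holds nitrous oxide, a chain of N2, N8 and O5 with a formal negative charge on N2 and a formal positive charge on N8, plus an alkene with its double bond between C4 and C3 and a methyl group on C4. The right-hand side is one molecule with no formal charges, built on a five-membered ring of O5, N8, N2, C3 and C4. Two new bonds close that ring: O5-C4 forms and N2-C3 forms. Gone from the left-hand side are two double bonds: C4-C3 drops to a single bond, O5-N8 drops to a single bond, and no atom loses a neighbour. The one change between the reactions is the group on C3. The cyanomethyl member has a methylene carbon bound to C3, and that carbon bears the cyano group. The 1,3-dioxolan-2-yl member has a saturated five-membered ring of two oxygens and three carbons, bound to C3 through the carbon between the two oxygens. On the left-hand side the group sits directly on the alkene carbon C3. On the right-hand side it sits on the same atom, now a ring carbon bonded to N2 and C4, so in both members it stands on an atom whose bonds change.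

Only the medium changes; the reaction energies stay electronic and at B3LYP-D3(BJ)/def2-SVP; the same structures, those optimised in the gas phase, are used in both media; lower means more negative or less positive, and a lower member is named only where the two differ by more than 1.0 kcal/mol; both reaction energies are defined alike: the difference between the separate, relaxed molecules of the two sides, with the left-hand side subtracted.

In the gas phase, -8.0 kcal/mol is computed as the reaction energy of the cyanomethyl member, -10.9 kcal/mol as that of the 1,3-dioxolan-2-yl member; the two differ by 2.9 kcal/mol, with the 1,3-dioxolan-2-yl member the lower.

In a conductor-like polarizable continuum model of acetonitrile the cyanomethyl member shows a reaction energy of -10.4 kcal/mol, the 1,3-dioxolan-2-yl member one of -13.3 kcal/mol: a difference of 2.9 kcal/mol, and the 1,3-dioxolan-2-yl member lies lower.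

On paper, the 1,3-dioxolan-2-yl member's reaction forwards and the cyanomethyl member's backwards add up to an exchange, whose energy is the 1,3-dioxolan-2-yl member's reaction energy less the cyanomethyl member's.

The cyanomethyl member's reaction energy shifts by -2.4 kcal/mol between the gas phase and the conductor-like model of acetonitrile; the 1,3-dioxolan-2-yl member's shifts by -2.4 kcal/mol: the difference stays at -2.9 kcal/mol, the same to the tenth.

For 242 counted pairs from 211 reactions of the class, a reaction energy shifts by 1.8 kcal/mol in the median, a difference by 0.6 kcal/mol (sizes only); eight in ten differences change by 1.3 kcal/mol at most; 177 pairs can be ranked in the gas phase, and in the conductor-like model of acetonitrile the ranking is unchanged in 161, reversed in 1 and lost, as too close, in 15; this pair was itself counted for the class.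

Looking ahead to the next pair of this class, take the difference as it stands in the gas phase and use that value in the conductor-like model of acetonitrile: eight pairs out of ten stay within 1.3 kcal/mol; the ranking is kept in 161 of 177 ranked pairs; a difference changes by 0.6 kcal/mol in the median, a reaction energy on its own shifts by 1.8 kcal/mol: at least twice as much; whether the continuum model is right in itself, these counts do not say.

In this pair the difference is the same to the tenth at both settings, within the rule's 1.3 kcal/mol; and the 1,3-dioxolan-2-yl member keeps the lower reaction energy from the gas phase to the conductor-like model of acetonitrile.

How often such an estimate holds was counted on some computed cases of the class; for further cases it may hold less often.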